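`CC(=O)N(C)[C:4](/[CH:2]=[N:6]/C)=[N+:3]=[N-:8]>>CC(=O)N(C)[c:4]1[cH:2][n:6](C)[n:8][n:3]1`

`C/[N:6]=[CH:2]/[CH:4]=[N+:3]=[N-:8]>>C[n:6]1[cH:2][cH:4][n:3][n:8]1`

The pair shown is made of two reactions of a single class: from left to right as drawn, a ring closure of an alpha-diazoimine to a 1,2,3-triazole each time.

Common to the acetyl(methyl)amino member and the hydrogen member: the left-hand side is an open chain, with the methyl-bearing imine nitrogen N6 double-bonded to C2, C2 joined to C4, and C4 carrying the diazo unit of N3 and N8, a positive formal charge on N3 and a negative one on N8. The right-hand side of each is a triazole, a five-membered ring with a methyl group on one ring nitrogen. The new bond is N6-N8: it joins the imine nitrogen to the terminal diazo nitrogen and closes the ring. No bond breaks. With the ring written in alternating bonds, N6-C2 and C4-N3 drop to single bonds and C2-C4 rises to a double bond. The formal charges on N3 and N8 are gone on the right. The one changed group sits on C4, on both sides of the arrow: the acetyl(methyl)amino member has its acetyl(methyl)amino group there, bound through the amide nitrogen, and the hydrogen member has a hydrogen. So the group stands on an atom whose bonds change, and C2 and N3 lie between C4 and the two ends of N6-N8.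

The level B3LYP-D3(BJ)/def2-SVP and electronic energy are common to the four reaction energies; the same structures, those optimised in the gas phase, are used in both media; both reaction energies are defined alike: the difference between the reactant and the product, each at its lowest located minimum, with the left-hand side subtracted; lower means more negative or less positive, and a lower member is named only where the two differ by more than 1.0 kcal/mol. In the gas phase, -28.1 kcal/mol is computed as the reaction energy of the acetyl(methyl)amino member, -22.2 kcal/mol as that of the hydrogen member: a difference of 5.9 kcal/mol, and the acetyl(methyl)amino member lies lower. Taken in a conductor-like polarizable continuum model of acetonitrile, the reaction energy is -29.8 kcal/mol in the acetyl(methyl)amino member's case and -26.6 kcal/mol in the hydrogen member's: the acetyl(methyl)amino member is lower in reaction energy by 3.2 kcal/mol. Run the hydrogen member's reaction forwards and the acetyl(methyl)amino member's backwards, on paper: the energy of that exchange is the hydrogen member's reaction energy less the acetyl(methyl)amino member's. As the medium changes, the acetyl(methyl)amino member's reaction energy shifts by -1.7 kcal/mol, the hydrogen member's by -4.4 kcal/mol; the difference between the two changes by 2.7 kcal/mol, from +5.9 kcal/mol to +3.2 kcal/mol. From 31 reactions of this class 31 pairs were formed and counted: by size, reaction energies shift by 4.4 kcal/mol in the median and differences change by 0.9 kcal/mol; eight in ten differences change by no more than 1.6 kcal/mol; a lower member is named in the gas phase in 23 pairs; in the conductor-like model of acetonitrile that member stays lower in 21, gives way in none, and the call is too close in 2; that count includes this pair. On a further pair from this class, the difference in the gas phase is kept as the estimate in the conductor-like model of acetonitrile, with 1.6 kcal/mol either way covering eight cases out of ten; in 21 of the 23 ranked pairs the lower member stays the same; the 0.9 kcal/mol of a difference compares with 4.4 kcal/mol for a reaction energy on its own: at least double; whether the continuum model is right in itself, these counts do not say. Carried over unchanged, this pair's difference would be off by 2.7 kcal/mol, outside the 1.6 kcal/mol allowed; and the acetyl(methyl)amino member keeps the lower reaction energy from the gas phase to the conductor-like model of acetonitrile.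

How often such an estimate holds was counted on some computed cases of the class; for further cases it may hold less often.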